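The forecaster saw only the structures, the bonds that change, the level and the medium, and it saw no number of the calculation. The step in front of it was `[CH2:1]=[S+:6][O-:9].C[C:8](C)=[CH:2]c1cccnc1>>C[C:8]1(C)[O:9][S:6][CH2:1][C@@H:2]1c1cccnc1`. As drawn, from left to right, this step is a 1,3-dipolar cycloaddition of a sulfine (a thiocarbonyl oxide) to an alkene. Partner A is `[CH2:1]=[S+:6][O-:9]`, which bears C1, S6 and O9, and partner B is `C[C:8](C)=[CH:2]c1cccnc1`, which bears C2 and C8.

Reading the drawing is straightforward. In partner A, S6 stands between C1 and O9, with a double bond to C1, a formal positive charge on S6 and a formal negative charge on O9. In partner B, C2 and C8 are the two carbons of the double bond. C8 carries two methyl groups, and C2 carries the pyridyl group. Two bonds form, C1-C2 and O9-C8, and they close a five-membered ring of C1, C2, C8, O9 and S6. C1-S6 drops to a single bond, and so does C2-C8. The formal charges are gone in the drawn product.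

The forecaster judged C1 the softer end of the dipole and thought it would bond readily to C2. It expected the pyridyl group to favour early carbon-carbon bonding at C2. It expected C1-C2 to be the more developed of the two new bonds and O9-C8 to lag at the tertiary carbon C8. The forecaster guessed a distance for each of them. For the barrier, the forecaster judged the sulfine a weak dipole and the alkene unactivated. The forecaster argued that the two methyl groups would add cost and that the entropy lost in joining two molecules would add heavily to a free-energy barrier. The forecaster pictured one new bond part made and the other still long, and it concluded that the transition state would be central.

Now to the calculation. The path runs in one stage, and the optimised saddle point has a single imaginary frequency of 410i cm-1. In that mode C1-C2 makes up 68% of the stretching of the two forming bonds in the imaginary mode, and O9-C8 makes up 32% of the stretching of the two forming bonds in the imaginary mode.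

The carbon-carbon contact comes first in the reading, with a C1-C2 distance of 2.21 Å at the transition state. The forecast of 2.20 Å for C1-C2 is 0.01 Å shorter than the calculated value and counts as a hit. The finished ring has a C1-C2 distance of 1.54 Å at the product end of the path.

Next is the oxygen side, where the saddle point has an O9-C8 distance of 2.26 Å at the transition state. The forecast of 2.45 Å for O9-C8 is 0.19 Å longer than the calculated value. The finished ring has an O9-C8 distance of 1.43 Å at the product end of the path.

Distances are one measure, and electron sharing is another. Bond orders are Wiberg bond orders in the IAO basis and charges are IAO charges, at B3LYP-D3(BJ)/def2-SVP. The bond order of C1-C2 at the transition state, 0.39, is larger than that of O9-C8, 0.26. Inside the two partners, the same structure carries a C1-S6 bond order of 1.35 at the transition state, a C2-C8 bond order of 1.42 and an S6-O9 bond order of 1.14.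

Charge also passes between the two molecules. Partner B has given up 0.14 e of charge at the transition state, and partner A has taken up 0.14 e of charge at the transition state. On the carbon end of partner A, the calculation has -0.55 e on C1 at the reactant end of the path and -0.44 e on C1 at the transition state.

How far along the path does this structure stand? C1-C2 has made 39% of its change in bond order, and O9-C8 has made 28% of its change in bond order. On average the two forming bonds stand at 34% of their change in bond order. The blind forecast that the transition state would be central does not hold: the saddle point is early.

That leaves the energies, which decide whether a chemist would care to run this step. The level is ωB97M-V/def2-TZVP//B3LYP-D3(BJ)/def2-SVP in the gas phase and the energies are given in free energy (low modes after Grimme, 1 atm), unless something else is named; a barrier is counted from the separated molecules. The balance between the two sides of the drawn equation is a reaction energy of -19.8 kcal/mol in free energy (low modes after Grimme, 1 atm) between the separate, relaxed molecules of the two sides at ωB97M-V/def2-TZVP//B3LYP-D3(BJ)/def2-SVP in the gas phase. Getting there means passing a 32.9 kcal/mol barrier in free energy (low modes after Grimme, 1 atm) above the separated molecules at ωB97M-V/def2-TZVP//B3LYP-D3(BJ)/def2-SVP in the gas phase. The blind forecast of 27.0 kcal/mol for the barrier in free energy (low modes after Grimme, 1 atm) above the separated molecules at ωB97M-V/def2-TZVP//B3LYP-D3(BJ)/def2-SVP in the gas phase lies 5.9 kcal/mol under the calculated value.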